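I start with what is drawn, `COC[C:1]#[CH:3].C1CO[BH:2]O1>>COC/[CH:1]=[CH:3]/[B:2]1OCCO1`. On the left, C3 is the alkyne end and carries one hydrogen. Its neighbour C1 carries a methoxymethyl group and no hydrogen. The other molecule has B2 in a five-membered ring, bonded to two ring oxygens, and B2 also carries H2. On the right, C3 carries B2 and C1 carries the former H2. The ring on boron and the ether chain are drawn alike on both sides. I count the changes now. Two bonds form: C3-B2 and C1-H2. One bond breaks: B2-H2. C3-C1 is drawn triple on the left and double on the right. Four named atoms carry all of this.

The step drawn here, read from left to right, is a hydroboration of an alkyne by a free monomeric borane, boron and hydrogen adding to one side over four centres.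

The saddle point and the minima on both sides were optimised at B3LYP-D3(BJ)/def2-SVP. Every other level here is a single point on those structures. I have three questions to settle. How high is the saddle point at the level that found it? What barrier does each single point give? How far does each of those numbers lie from the geometry's own?

Unless the sentence names something else, read every energy as electronic energy at B3LYP-D3(BJ)/def2-SVP in the gas phase and every barrier as measured from the separated molecules. I begin with the level that found the structures. The saddle point stands at a barrier of 29.8 kcal/mol above the separated molecules, in electronic energy at B3LYP-D3(BJ)/def2-SVP in the gas phase. The first single point brings a barrier of 32.7 kcal/mol above the separated molecules, in electronic energy at M06-2X/def2-TZVP//B3LYP-D3(BJ)/def2-SVP in the gas phase. The second brings a barrier of 27.8 kcal/mol above the separated molecules, in electronic energy at PBE0-D3(BJ)/def2-TZVP//B3LYP-D3(BJ)/def2-SVP in the gas phase. The third brings a barrier of 32.2 kcal/mol above the separated molecules, in electronic energy at ωB97M-V/def2-TZVP//B3LYP-D3(BJ)/def2-SVP in the gas phase. The fourth brings a barrier of 28.1 kcal/mol above the separated molecules, in electronic energy at ωB97X-D/def2-SVP//B3LYP-D3(BJ)/def2-SVP in the gas phase.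

Now the reaction energies, taken in the same order. I open with a reaction energy that comes to -54.5 kcal/mol between the separate, relaxed molecules of the two sides, in electronic energy at B3LYP-D3(BJ)/def2-SVP in the gas phase. The first single point brings a reaction energy that comes to -48.8 kcal/mol between the separate, relaxed molecules of the two sides, in electronic energy at M06-2X/def2-TZVP//B3LYP-D3(BJ)/def2-SVP in the gas phase. The second brings a reaction energy that comes to -54.6 kcal/mol between the separate, relaxed molecules of the two sides, in electronic energy at PBE0-D3(BJ)/def2-TZVP//B3LYP-D3(BJ)/def2-SVP in the gas phase. The third brings a reaction energy that comes to -50.6 kcal/mol between the separate, relaxed molecules of the two sides, in electronic energy at ωB97M-V/def2-TZVP//B3LYP-D3(BJ)/def2-SVP in the gas phase. The fourth brings a reaction energy that comes to -56.2 kcal/mol between the separate, relaxed molecules of the two sides, in electronic energy at ωB97X-D/def2-SVP//B3LYP-D3(BJ)/def2-SVP in the gas phase.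

I return to the saddle point for my last question. How far from the geometry's own barrier does each single point lie? I keep the same order and take them one at a time. I start with this: with B3LYP-D3(BJ)/def2-SVP as the reference, M06-2X/def2-TZVP//B3LYP-D3(BJ)/def2-SVP gives a barrier, counted from the separated molecules, that is 2.9 kcal/mol higher, in electronic energy in the gas phase. Next, with B3LYP-D3(BJ)/def2-SVP as the reference, PBE0-D3(BJ)/def2-TZVP//B3LYP-D3(BJ)/def2-SVP gives a barrier, counted from the separated molecules, that is 2.0 kcal/mol lower, in electronic energy in the gas phase. For the third, with B3LYP-D3(BJ)/def2-SVP as the reference, ωB97M-V/def2-TZVP//B3LYP-D3(BJ)/def2-SVP gives a barrier, counted from the separated molecules, that is 2.4 kcal/mol higher, in electronic energy in the gas phase. And for the fourth, with B3LYP-D3(BJ)/def2-SVP as the reference, ωB97X-D/def2-SVP//B3LYP-D3(BJ)/def2-SVP gives a barrier, counted from the separated molecules, that is 1.7 kcal/mol lower, in electronic energy in the gas phase.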